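`C/[CH:5]=[CH:9]/[CH2:6][SiH2:1]c1cccc([N+](=O)[O-])c1`

Bonds to make and break: Si1-C5 forms and Si1-C6 breaks. The reaction as drawn: `C/[CH:5]=[CH:9]/[CH2:6][SiH2:1]c1cccc([N+](=O)[O-])c1>>C[C@H:5]([CH:9]=[CH2:6])[SiH2:1]c1cccc([N+](=O)[O-])c1`. As drawn, from left to right, this step is a 1,3-silyl shift of an allylsilane.

Reading the drawing atom by atom. On the left, Si1 sits on the methylene carbon C6, C6 is joined to C9, and C9 carries the double bond to C5, which bears the methyl group. On the right, Si1 sits on C5, C5 still bears its methyl group, and the double bond runs from C9 to the terminal carbon C6. So the silicon has changed ends of the three-carbon unit C5, C9, C6. C9 stays bonded to both C5 and C6 on both sides, and it holds no silicon on either side. In the drawing, C6-C9 rises to a double bond and C9-C5 drops to a single bond. C5 comes out as a stereocentre in the drawing of the right-hand side. Si1 keeps its two hydrogens and its six-membered aryl ring, and the nitro group stands meta to silicon on that ring. Nothing in the ring or the nitro group is among the bonds that change. What the drawing leaves open is what this move costs in energy and where along the way its top comes.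

Conventions, for later me: unless something else is named, an energy here is an electronic energy at B3LYP-D3(BJ)/def2-SVP in the gas phase, and a barrier is counted from the minimum at the reactant end of the path. Same for the bonds: the bond orders are of Wiberg's kind, in the IAO basis and the charges are IAO charges. The path runs in one stage.

Si1 is the atom to watch, with its distances to C5 and to C6 side by side: at 26% of the stretch of the path in which the bonds change the electronic energy at B3LYP-D3(BJ)/def2-SVP in the gas phase is 38.4 kcal/mol above the minimum at the reactant end of the path, with Si1-C5 at 2.53 Å (bond order 0.09), Si1-C6 at 2.03 Å (0.63).

Where does the transition state lie? The transition state comes at 53% of the stretch of the path in which the bonds change. Judged by how far the bond changes have come, the transition state is central. Back to Si1, C5 and C6 there: at 53% of the stretch of the path in which the bonds change the electronic energy at B3LYP-D3(BJ)/def2-SVP in the gas phase is 48.3 kcal/mol above the minimum at the reactant end of the path, with Si1-C5 at 2.28 Å (bond order 0.29), Si1-C6 at 2.33 Å (0.27). The point at 53% of that stretch is not the path's end: its energy stands 44.6 kcal/mol above the minimum at the product end of the path. The calculation finds a reaction energy of 3.7 kcal/mol in electronic energy between the minima at the two ends of the path at B3LYP-D3(BJ)/def2-SVP in the gas phase.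

How high is the barrier? The climb comes out as a barrier of 48.3 kcal/mol in electronic energy above the minimum at the reactant end of the path at B3LYP-D3(BJ)/def2-SVP in the gas phase. Right beside it stands a barrier of 45.4 kcal/mol in electronic energy above the minimum at the reactant end of the path at ωB97M-V/def2-TZVP//B3LYP-D3(BJ)/def2-SVP in the gas phase.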